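`[CH2:8]=[NH+:6][CH2-:4].C[C:2](C)=[CH:5]CC#N>>C[C:2]1(C)[CH2:8][NH:6][CH2:4][C@H:5]1CC#N`

`[CH2:8]=[NH+:6][CH2-:4].C[C:2](C)=[CH:5]C(F)(F)F>>C[C:2]1(C)[CH2:8][NH:6][CH2:4][C@@H:5]1C(F)(F)F`

The pair shown is made of two reactions of a single class: from left to right as drawn, a 1,3-dipolar cycloaddition of an azomethine ylide to an alkene each time.

The single change between the two reactions is the group on C5: the cyanomethyl member has a cyanomethyl group there, the trifluoromethyl member a trifluoromethyl group. On the left-hand side of each reaction stand two separate molecules. One is the azomethine ylide, a chain of C8, N6 and C4, with a double bond between C8 and N6, a positive formal charge on N6 and a negative formal charge on C4. The other is the alkene, with a double bond between C2 and C5. On the right-hand side of each reaction stands one neutral molecule with a five-membered ring, made up of C2, C8, N6, C4 and C5. Two bonds are new there: C8-C2 forms and C4-C5 forms. C8-N6 drops to a single bond, and C2-C5 drops to a single bond. The formal charges on N6 and C4 are gone. On both sides of both reactions, the varied group stands directly on C5, an atom whose bonds change. In the cyanomethyl member, C5 is joined to a methylene carbon that bears the cyano group; in the trifluoromethyl member, C5 is joined to a carbon that bears three fluorine atoms.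

The four reaction energies are electronic energies, computed at B3LYP-D3(BJ)/def2-SVP; the same structures, those optimised in the gas phase, are used in both media; a reaction energy is, for both members, the difference between the separate, relaxed molecules of the two sides, left-hand side subtracted from right-hand side; reaction energies are ranked with their signs, the more negative being the lower, and not ranked at 1.0 kcal/mol or less apart.

For the reaction energy in the gas phase the calculation returns -65.0 kcal/mol for the cyanomethyl member and -66.8 kcal/mol for the trifluoromethyl member; the difference comes to 1.8 kcal/mol, and the lower value belongs to the trifluoromethyl member.

In a conductor-like polarizable continuum model of toluene, -63.5 kcal/mol is computed as the reaction energy of the cyanomethyl member, -65.3 kcal/mol as that of the trifluoromethyl member, so that the trifluoromethyl member lies 1.8 kcal/mol lower.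

The trifluoromethyl member's reaction energy less the cyanomethyl member's equals the energy of an exchange on paper, in which the trifluoromethyl member's reaction runs forwards and the cyanomethyl member's backwards.

On going from the gas phase to the conductor-like model of toluene the reaction energy of the cyanomethyl member shifts by +1.5 kcal/mol, the one of the trifluoromethyl member by +1.5 kcal/mol; the difference is -1.8 kcal/mol both times: unchanged to the tenth.

For 381 pairs from 354 reactions of the class, the median shift of a reaction energy is 2.3 kcal/mol in size, the median change of a difference 0.3 kcal/mol; eight in ten differences change by 0.5 kcal/mol or less; ranking is possible in the gas phase for 298 pairs: in the conductor-like model of toluene the ranking comes out the same in 288, opposite in none, too close to call in 10; this pair was itself counted.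

Given a further pair from this class, carry the difference in the gas phase over unchanged; eight times out of ten the difference in the conductor-like model of toluene lies within 0.5 kcal/mol of that; the lower member stays the lower in 288 of 298 pairs that can be ranked; single reaction energies are shifted at least twice as much, 2.3 kcal/mol against 0.3 kcal/mol in the median; the counts compare one setting with the other and give no verdict on the continuum model.

In this pair the difference is the same to the tenth at both settings, within the rule's 0.5 kcal/mol; in the gas phase as in the conductor-like model of toluene, the lower reaction energy belongs to the trifluoromethyl member.

How often such an estimate holds was counted on some computed cases of the class; for further cases it may hold less often.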